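Structures first: `COC/[CH:9]=[CH:3]/[CH2:6][N+:5](C)(C)[O-:2]>>COC[C@@H:9]([CH:3]=[CH2:6])[O:2][N:5](C)C`. N5 carries two methyl groups, a formal positive charge and O2, which holds a formal negative charge. C6 is a methylene group between N5 and C3. C9 bears a methoxymethyl group and is drawn double to C3. On the right, O2 stands between N5 and C9, the formal charges are gone and C9 is a stereocentre. Reading across the arrow, C9-O2 forms and C6-N5 breaks, while C3-C6 rises to a double bond and C9-C3 drops to a single bond.

The step drawn here, read from left to right, is a [2,3]-Meisenheimer rearrangement of an allylic amine oxide.

The forecaster reasoned that the negatively charged O2 would be an excellent internal nucleophile. It reasoned that the positive nitrogen would weaken the C6-N5 bond. It judged that the geometry bringing O2 near C9 would be easy to reach. The forecaster concluded that the shift should be easy. The forecaster argued that turning a zwitterion into a neutral, well-bonded product should make the step run downhill.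

So how high is the saddle point? Unless something else is named, barriers are counted from the reactant at its lowest located minimum and given in electronic energy, in the gas phase, at ωB97M-V/def2-TZVP//B3LYP-D3(BJ)/def2-SVP. On that count the calculation arrives at a 19.6 kcal/mol barrier in electronic energy above the reactant at its lowest located minimum at ωB97M-V/def2-TZVP//B3LYP-D3(BJ)/def2-SVP in the gas phase. The blind forecast of 21.0 kcal/mol for the barrier in electronic energy above the reactant at its lowest located minimum at ωB97M-V/def2-TZVP//B3LYP-D3(BJ)/def2-SVP in the gas phase lies 1.4 kcal/mol over the calculated value and counts as a hit.

Next question: where does the count start? The end of the path offers a second zero. From that minimum the climb comes to an 18.3 kcal/mol barrier in electronic energy above the minimum at the reactant end of the path at ωB97M-V/def2-TZVP//B3LYP-D3(BJ)/def2-SVP in the gas phase.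

Now the same saddle point under other methods. Keeping the structures of the saddle point and of the minima on both sides as B3LYP-D3(BJ)/def2-SVP gave them, the barrier in electronic energy above the reactant at its lowest located minimum in the gas phase is 9.0 kcal/mol at B3LYP-D3(BJ)/def2-SVP, 11.7 kcal/mol at B3LYP/6-31G(d), 19.2 kcal/mol at M06-2X/6-31G(d), 14.9 kcal/mol at ωB97X-D/def2-SVP and 19.6 kcal/mol at ωB97M-V/def2-TZVP. Measured against the geometry's own method, the first comparison runs like this: in electronic energy in the gas phase, the change from B3LYP-D3(BJ)/def2-SVP to B3LYP/6-31G(d)//B3LYP-D3(BJ)/def2-SVP raises the barrier, counted from the reactant at its lowest located minimum, by 2.7 kcal/mol. Next in line, in electronic energy in the gas phase, the change from B3LYP-D3(BJ)/def2-SVP to ωB97X-D/def2-SVP//B3LYP-D3(BJ)/def2-SVP raises the barrier, counted from the reactant at its lowest located minimum, by 5.9 kcal/mol. The third comparison: in electronic energy in the gas phase, the change from B3LYP-D3(BJ)/def2-SVP to M06-2X/6-31G(d)//B3LYP-D3(BJ)/def2-SVP raises the barrier, counted from the reactant at its lowest located minimum, by 10.2 kcal/mol.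

Solvent enters last, one continuum medium at a time. For the polar medium, the barrier, counted from the reactant at its lowest located minimum, rises by 5.5 kcal/mol on the way from the gas phase into a conductor-like polarizable continuum model of acetonitrile, at B3LYP-D3(BJ)/def2-SVP, in electronic energy, and the barrier, counted from the reactant at its lowest located minimum, rises by 4.5 kcal/mol on the way from the gas phase into the SMD (solvation model based on density) continuum model of acetonitrile, at B3LYP-D3(BJ)/def2-SVP, in electronic energy. For the other medium, the barrier, counted from the reactant at its lowest located minimum, rises by 2.9 kcal/mol on the way from the gas phase into a conductor-like polarizable continuum model of toluene, at B3LYP-D3(BJ)/def2-SVP, in electronic energy, and the barrier, counted from the reactant at its lowest located minimum, rises by 2.0 kcal/mol on the way from the gas phase into the SMD (solvation model based on density) continuum model of toluene, at B3LYP-D3(BJ)/def2-SVP, in electronic energy.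

Final question for these notes: where does the step lead? The step ends on a reaction energy of -12.7 kcal/mol in electronic energy between the reactant and the product, each at its lowest located minimum at ωB97M-V/def2-TZVP//B3LYP-D3(BJ)/def2-SVP in the gas phase. The path shows a reaction energy of -14.0 kcal/mol in electronic energy between the minima at the two ends of the path at ωB97M-V/def2-TZVP//B3LYP-D3(BJ)/def2-SVP in the gas phase. The geometry's method gives a reaction energy of -16.7 kcal/mol in electronic energy between the minima at the two ends of the path at B3LYP-D3(BJ)/def2-SVP in the gas phase. The blind forecast of -27.0 kcal/mol for the reaction energy in electronic energy between the reactant and the product, each at its lowest located minimum at ωB97M-V/def2-TZVP//B3LYP-D3(BJ)/def2-SVP in the gas phase lies 14.3 kcal/mol under the calculated value.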